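Start at the reactant end of the path, before any bond has started to change. There is one open chain of six carbons, with a carbon-carbon double bond at each end and an isopropyl ether on it. The step as drawn is `CC(C)O[C:1]([CH2:6][CH2:9][CH:8]=[CH2:2])=[CH2:5]>>CC(C)O[C:1](=[CH2:6])[CH2:5][CH2:2][CH:8]=[CH2:9]`. The step drawn here, read from left to right, is a Cope rearrangement.

Walk along the chain atom by atom, as you would when checking a drawing. C5 is a plain methylene end, double-bonded to C1. C1 carries the ether oxygen and no hydrogen, so the ether sits directly on the inner carbon of that double bond. The oxygen in turn carries a carbon with one hydrogen and two methyl groups. From C1 the chain runs on through two methylene groups, C6 and C9, which are bonded to each other. C9 is attached to C8, a carbon with one hydrogen, and C8 is double-bonded to C2, the second plain methylene end. The ether on C1 is the one substituent on the six reacting carbons; the other five carry only hydrogens and the carbons of the chain.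

Now the bookkeeping. One carbon-carbon bond forms and one breaks. C2-C5 forms, joining the two methylene ends of the reactant. C9-C6 breaks, parting the two methylene groups in the middle of the chain. The double bonds shift to make up for this. On the ether side, C1-C5 drops to a single bond and C6-C1 rises to a double bond, so C1 keeps its oxygen and C6 is now its methylene end. On the other side, C2-C8 drops to a single bond and C8-C9 rises to a double bond, so C9 is now a methylene end on C8. Two double bonds go in and two come out. The new chain runs C6, C1, C5, C2, C8, C9, with the ether still on C1. Strip off the labels and both sides are the same compound, with the atoms trading roles. At the saddle point the six reacting atoms, C1, C5, C2, C8, C9 and C6, form a ring in the shape of a boat.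

A bond's progress is the share made of its change in Wiberg bond order from end to end of the path; the energies, electronic, in the gas phase, at B3LYP-D3(BJ)/def2-SVP, count from the minimum at the reactant end of the path. This step's barrier is 40.2 kcal/mol and its reaction energy +3.1 kcal/mol. At the saddle point C2-C5 measures 2.12 Å (bond order 0.47) and C9-C6 measures 2.16 Å (bond order 0.43). The 509 steps of its class, computed alike, have a median of 49% for how far the two forming and breaking bonds have come at the saddle point, and eight of ten lie between 47% and 53%; here it is 52% on the mean: this step lies at the upper edge of that span, within a point of its end. Cut in two at their median reaction energy, -2.0 kcal/mol, these steps part so: the half with the lower reaction energies has its saddle points at a median of 48%, the other half at 50%: in this class the bonds have come less far at the saddle points of the steps with the lower reaction energies; this step is of the half with the higher reaction energies. Beside two other classes computed alike, from the most downhill on, each with its median reaction energy and the median of how far the bonds have come at its saddle points: an allylboration of an aldehyde, 67 steps: -36.4 kcal/mol, 38%; a transfer of two hydrogens from formic acid to an imine, drawn as one step, 37 steps: -17.3 kcal/mol, 50%; this step's class, 509 steps: -2.0 kcal/mol, 49%. On a next step of this step's class allow for 4 points to either side of the class's median: eight of ten or more of its steps lie within that; less far the lower that next step's reaction energy.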